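`C1CC1[NH2+:5][BH3-:8].C[C:9](CC(F)F)=[O:1]>>C1CC1[NH:5][BH2:8].C[C@@H:9](CC(F)F)[OH:1]`

`C1CC1[NH2+:5][BH3-:8].C[C:9](COC(F)(F)F)=[O:1]>>C1CC1[NH:5][BH2:8].C[C@H:9](COC(F)(F)F)[OH:1]`

Each of the two reactions drawn here, read from left to right, is a transfer of two hydrogens from an amine borane to a carbonyl group.

Only the group on the methylene carbon of the ketone differs: the difluoromethyl member carries a difluoromethyl group there, and the trifluoromethoxy member carries a trifluoromethoxy group, attached through its oxygen. That methylene carbon is bonded to C9, the carbonyl carbon. The changed group therefore sits one carbon away from C9 and on no reacting atom. C9 is double bonded to O1 and also holds a methyl group.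

The amine borane is the same in both reactions. N5 bears a cyclopropyl ring, H5, a second hydrogen and B8, while B8 bears H8 and two further hydrogens. As drawn, N5 has a formal plus charge and B8 a formal minus charge.

Two bonds form and two break, the same ones in both members. H5 moves from N5 to O1: H5-N5 breaks and H5-O1 forms. H8 moves from B8 to C9: B8-H8 breaks and H8-C9 forms. C9-O1 drops to a single bond.

Each ketone ends as an alcohol, with C9 holding the former H8, the methyl group, the methylene carbon and the hydroxyl oxygen O1. The other product, common to both members, is the neutral aminoborane, with N5 keeping its cyclopropyl ring and one hydrogen and B8 keeping two hydrogens.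

Each structure is the one optimised at B3LYP-D3(BJ)/def2-SVP, whatever the level of its energy; for either member a barrier is the height above the separated molecules; the kind of energy and the medium stay the same throughout: electronic energy, in the gas phase; no lower barrier is named where the two lie within 1.0 kcal/mol.

The difluoromethyl member comes to a barrier of 3.6 kcal/mol at M06-2X/def2-TZVP, the trifluoromethoxy member to one of 2.6 kcal/mol; the gap, 1.0 kcal/mol, is too close to call.

The difluoromethyl member's barrier stands at 5.2 kcal/mol and the trifluoromethoxy member's at 3.9 kcal/mol at ωB97M-V/def2-TZVP: the trifluoromethoxy member has the lower barrier, by 1.3 kcal/mol.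

The barriers move by +1.6 kcal/mol for the difluoromethyl member and by +1.3 kcal/mol for the trifluoromethoxy member between M06-2X/def2-TZVP and ωB97M-V/def2-TZVP: the gap (the trifluoromethoxy member's barrier less the difluoromethyl member's) goes from -1.0 kcal/mol to -1.3 kcal/mol and so moves by 0.3 kcal/mol.

Among 102 counted pairs that 106 reactions of the class form, a single barrier moves by a median of 1.8 kcal/mol, the gap of a pair by a median of 0.1 kcal/mol, signs left aside; eight of ten gaps stay within 0.3 kcal/mol; 51 of the pairs have a gap that is called at M06-2X/def2-TZVP: at ωB97M-V/def2-TZVP the order is kept in 50 of these, turned round in none and too close to call in 1; this pair is among those counted.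

With a further pair of the class in view, the gap at M06-2X/def2-TZVP stands for the gap at ωB97M-V/def2-TZVP, give or take 0.3 kcal/mol in eight cases of ten; a barrier by itself moves by 1.8 kcal/mol in the median, at least twice as far as a gap (0.1 kcal/mol); these numbers are on the change of level alone, not on how true either level is.

Worked on this pair: a move of 0.3 kcal/mol, within the allowance of 0.3 kcal/mol; and an order that cannot be called at M06-2X/def2-TZVP is called at ωB97M-V/def2-TZVP: the lower barrier is the trifluoromethoxy member's.

How often such an estimate holds was counted on some computed cases of the class; for further cases it may hold less often.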